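Two new bonds have to be made in `C[C:4]#[N+:1][S-:7].CC(C)(C)[C:2]#[CH:5]>>CC(C)(C)[c:2]1[c:4](C)[n:1][s:7][cH:5]1`: C4-C2 and S7-C5. Nothing has to come apart outright, yet C4-N1 and C2-C5 are drawn as triple bonds on the left and as ring bonds on the right. C4 carries the methyl group, C2 carries the tert-butyl group and C5 carries one hydrogen, so the tert-butyl group ends up next to the methyl group on the product ring. The sulfur end of the left-hand partner goes onto the alkyne carbon that has the hydrogen. The product is a five-membered ring holding one nitrogen and one sulfur. The step drawn here, read from left to right, is a 1,3-dipolar cycloaddition of a nitrile sulfide to an alkyne.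

Anyone planning to make this ring has two plain questions. How high is the barrier for this step? And how far apart do the answers from different levels of theory lie? The saddle point and the minima on both sides were optimised at B3LYP-D3(BJ)/def2-SVP, and each other level here is a single point on those geometries. Unless something else is named, an energy here is an electronic energy at B3LYP-D3(BJ)/def2-SVP in the gas phase, and a barrier is counted from the separated molecules. The geometry's own level gives a 12.2 kcal/mol barrier in electronic energy above the separated molecules at B3LYP-D3(BJ)/def2-SVP in the gas phase.

Now the other levels, taken one change at a time. A change of basis set alone gives a 14.3 kcal/mol barrier in electronic energy above the separated molecules at B3LYP-D3(BJ)/def2-TZVP//B3LYP-D3(BJ)/def2-SVP in the gas phase. Next in line stands a 13.6 kcal/mol barrier in electronic energy above the separated molecules at PBE0-D3(BJ)/def2-TZVP//B3LYP-D3(BJ)/def2-SVP in the gas phase. The remaining level has an 18.1 kcal/mol barrier in electronic energy above the separated molecules at ωB97X-D/def2-TZVP//B3LYP-D3(BJ)/def2-SVP in the gas phase.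

The same four levels also price the whole step, from the two starting molecules to the product. What does each one give for that? At the geometry's own level the calculation has a reaction energy in electronic energy between the separate, relaxed molecules of the two sides at B3LYP-D3(BJ)/def2-SVP in the gas phase that comes to -76.7 kcal/mol. A change of basis set alone brings a reaction energy in electronic energy between the separate, relaxed molecules of the two sides at B3LYP-D3(BJ)/def2-TZVP//B3LYP-D3(BJ)/def2-SVP in the gas phase that comes to -73.9 kcal/mol. Next in line stands a reaction energy in electronic energy between the separate, relaxed molecules of the two sides at PBE0-D3(BJ)/def2-TZVP//B3LYP-D3(BJ)/def2-SVP in the gas phase that comes to -86.0 kcal/mol. The remaining level has a reaction energy in electronic energy between the separate, relaxed molecules of the two sides at ωB97X-D/def2-TZVP//B3LYP-D3(BJ)/def2-SVP in the gas phase that comes to -80.7 kcal/mol.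

Back to the barrier, which is the number a chemist planning this step looks at, now set against the geometry's own level and taken in the same order. For the basis set alone, in electronic energy in the gas phase, the change from B3LYP-D3(BJ)/def2-SVP to B3LYP-D3(BJ)/def2-TZVP//B3LYP-D3(BJ)/def2-SVP raises the barrier, counted from the separated molecules, by 2.1 kcal/mol. For the next level, in electronic energy in the gas phase, the change from B3LYP-D3(BJ)/def2-SVP to PBE0-D3(BJ)/def2-TZVP//B3LYP-D3(BJ)/def2-SVP raises the barrier, counted from the separated molecules, by 1.4 kcal/mol. And for the remaining level, in electronic energy in the gas phase, the change from B3LYP-D3(BJ)/def2-SVP to ωB97X-D/def2-TZVP//B3LYP-D3(BJ)/def2-SVP raises the barrier, counted from the separated molecules, by 5.9 kcal/mol.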